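`CC=[C:5]=[O:8].CO[C:3](C)=[C:7]=O`

Two bonds have to be made: C3-C5 forms between the end carbon of one ketene and the central carbon of the other, and C7-O8 forms between the central carbon of the one and the oxygen of the other. Nothing comes apart completely as drawn. C3-C7 drops to a single bond, and C5-O8 drops to a single bond. Whole reaction, with the labels on: `CC=[C:5]=[O:8].CO[C:3](C)=[C:7]=O>>C/C=[C:5]1/[O:8][C:7](=O)[C@@:3]1(C)OC`.

Now the two molecules, so I can keep the atoms straight. `CC=[C:5]=[O:8]` is methylketene. C5 is its central carbon, with O8 on one side and, on the other, a doubly bonded carbon carrying one methyl group and one hydrogen. That outer carbon has no label and no bond change of its own. `CO[C:3](C)=[C:7]=O` is methoxy(methyl)ketene. Here C3 is the end carbon, and it carries both substituents directly, a methyl group and a methoxy group. C7 is the central carbon, and its oxygen has no label.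

The product is `C/C=[C:5]1/[O:8][C:7](=O)[C@@:3]1(C)OC`. Its ring has four atoms, three carbons and one oxygen; going round, they are C3, C5, O8, C7 and back to C3. Now to track each group. The methyl and methoxy groups both stay on C3, which has become a saturated ring carbon with four different neighbours: C5, C7, methyl and methoxy. C7 keeps its unlabelled oxygen as a carbonyl outside the ring, so the ring oxygen and the carbonyl oxygen both stand on C7, which makes an ester inside the ring. O8, a terminal oxygen in methylketene, is now the ring oxygen between C5 and C7. C5 keeps its double bond to the outer carbon, now an exocyclic double bond, and the methyl group and hydrogen stay on that carbon: an ethylidene group on the ring. Every atom of both molecules ends up in this one product.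

For this reaction's class there is a card, counted over 44 reactions that we computed ourselves; as drawn, each is a [2+2] cycloaddition of two ketenes to a 4-alkylidene beta-lactone (the diketene type), and each has a path that joins its two ends; all of them pair ketene or a monosubstituted ketene with a disubstituted ketene, come from parent structures in which the group on the end carbon of one ketene and the second group, beside methyl, on the end carbon of the other are varied, and have 8 to 10 non-hydrogen atoms in all. Energies are electronic energies at ωB97M-V/def2-TZVP//B3LYP-D3(BJ)/def2-SVP in the gas phase; a barrier counts from the separated molecules. From 9.5 kcal/mol to 20.2 kcal/mol run the middle eight tenths of the card's barriers; the median of all is 15.7 kcal/mol. How far such an estimate carries, the members show: left out in turn and given the median of the others, they are missed by 3.5 kcal/mol on the mean; for 43% of them the estimate lies within two kcal/mol. This reaction's own estimate, made without it, is 15.5 kcal/mol. The calculation gives a barrier of 16.6 kcal/mol. That lies inside the span of the card's middle eight tenths. The estimate is 1.1 kcal/mol too low; this miss is smaller than the card's mean error, 3.5 kcal/mol. At the saddle point, C3-C5 measures 1.63 Å to 2.05 Å in eight of ten of the card's reactions, 1.91 Å by the card's estimate and 2.09 Å in the calculation; C7-O8 measures 2.18 Å to 2.51 Å in eight of ten of the card's reactions, 2.42 Å by the card's estimate and 2.23 Å in the calculation. Judged by how far the bond changes have come, the transition state is early.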